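The forecaster could see the drawing of this step and the list of bonds that change. It could see no number from any calculation. The step as drawn runs `CO[c:3]1c(=O)o[cH:2][cH:8][cH:1]1.c1csc([C:9]#[CH:7])c1>>CO[C@@:3]12C(=O)O[C@@H:2]([CH:8]=[CH:1]1)[CH:7]=[C:9]2c1cccs1`. The step drawn here, read from left to right, is a Diels-Alder reaction of a 2-pyrone with an alkyne. Partner A is `CO[c:3]1[cH:1][cH:8][cH:2]oc1=O`, which bears C1, C2, C3 and C8, and partner B is `[CH:7]#[C:9]c1cccs1`, which bears C7 and C9.

Reading the drawing, C3 in partner A bears the methoxy group and stands next to the ring carbonyl, and C2 is bonded to the ring oxygen. C8 and C1 lie between them, which gives a four-carbon stretch of C2, C8, C1 and C3 with C2 and C3 at its ends. Partner B offers the two carbons of its triple bond: C9 bears the thiophene ring and C7 bears a hydrogen. Two bonds form, C3-C9 and C2-C7. C1-C8 rises to a double bond, while C3-C1 and C8-C2 drop to single bonds and C9-C7 drops from a triple to a double bond.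

The forecaster judged that neither partner was strongly activated toward the other. It reasoned that the ring of partner A would lose a special stabilisation and that partner B would have to bend its substituents out of line. The forecaster concluded that the barrier would carry both of these costs.

On the two new bonds, the forecaster argued that both ends of C3-C9 carried a group and that conjugation of the thiophene ring with the triple bond would hold that bond back. C2-C7 should close more readily at the unsubstituted alkyne carbon, so it should be the shorter bond at the transition state. The forecaster also expected the thiophene ring to polarise the triple bond in a way that would help at C7. C3-C9 would then be the longer bond, still stretched at that point. The forecaster concluded that one moderately formed bond and one long bond would put the transition state about midway along the path, and that it would count as central.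

Turning to the calculation, energies are given in electronic energy at ωB97M-V/def2-TZVP//B3LYP-D3(BJ)/def2-SVP in the gas phase, unless something else is named, and a barrier is counted from the separated molecules. How high is the climb? Keeping the structures of the saddle point and of the minima on both sides as B3LYP-D3(BJ)/def2-SVP gave them, the barrier in electronic energy above the separated molecules in the gas phase is 11.7 kcal/mol at B3LYP-D3(BJ)/def2-SVP, 23.1 kcal/mol at B3LYP/6-31G(d), 16.0 kcal/mol at M06-2X/6-31G(d), 14.0 kcal/mol at PBE0-D3(BJ)/def2-TZVP and 20.3 kcal/mol at ωB97M-V/def2-TZVP. The blind forecast of 27.0 kcal/mol for the barrier in electronic energy above the separated molecules at ωB97M-V/def2-TZVP//B3LYP-D3(BJ)/def2-SVP in the gas phase lies 6.7 kcal/mol over the calculated value.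

Next comes the geometry of the saddle point. The optimised structure has C3-C9 at 2.70 Å at the transition state. The forecast of 2.45 Å for C3-C9 is 0.25 Å shorter than the calculated value. The other new bond comes in with C2-C7 at 1.96 Å. The forecast of 2.15 Å for C2-C7 is 0.19 Å longer than the calculated value. For scale, the product end of the path has C3-C9 at 1.56 Å at the product end of the path and C2-C7 at 1.51 Å. The whole step comes with a reaction energy of -36.8 kcal/mol in electronic energy between the separate, relaxed molecules of the two sides at ωB97M-V/def2-TZVP//B3LYP-D3(BJ)/def2-SVP in the gas phase.

The energy spent on reshaping the two molecules is the next thing to look at. The electronic distortion energy of partner A at B3LYP-D3(BJ)/def2-SVP in the gas phase, 19.1 kcal/mol, is larger than that of partner B, 10.5 kcal/mol. Against that stands an electronic interaction energy of -17.9 kcal/mol between the two distorted partners at the transition state at B3LYP-D3(BJ)/def2-SVP in the gas phase.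

How far have the bonds come at the saddle point? Bond orders are Wiberg bond orders in the IAO basis and charges are IAO charges, at B3LYP-D3(BJ)/def2-SVP. The new bonds appear as C3-C9 with a bond order of 0.14 at the transition state and C2-C7 with a bond order of 0.49. Within the ring of partner A the structure shows C1-C8 with a bond order of 1.44, C3-C1 with a bond order of 1.38 and C8-C2 with a bond order of 1.30. The triple bond of partner B appears as C9-C7 with a bond order of 2.33. C3-C9 stands at 15% of its change in bond order, and C2-C7 stands at 48% of its change in bond order. The two forming bonds have made 32% of their change in bond order on average. The blind forecast that the transition state would be central does not hold: the saddle point is early.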